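The drawing places a methylene group, a carbonyl group and an exocyclic alkene around the reacting atoms: `C/C(Br)=[C:5]1\[CH2:8][C:3](=O)[O:1]1>>CC(Br)=[C:5]=[O:1].O=[C:3]=[CH2:8]`. As drawn, from left to right, this step is a [2+2] cycloreversion of a 4-alkylidene beta-lactone to two ketenes.

The reactant `C/C(Br)=[C:5]1\[CH2:8][C:3](=O)[O:1]1` is built on a four-membered ring of three carbons and one oxygen. Going round that ring, O1 is bonded to C3 and to C5, and C8 links C3 to C5. C3 is the carbonyl carbon: beside its ring bonds to O1 and C8 it bears a doubly bonded oxygen outside the ring. C8 is a methylene carbon with two hydrogens and no other substituent. C5 is an alkene carbon: beside its ring bonds to O1 and C8 it holds a double bond to an unlabelled carbon outside the ring, and that carbon bears a bromine atom and a methyl group. The bromine and the methyl group therefore stand one atom away from C5 and are attached to no ring atom. O1 carries nothing beyond its two ring bonds and joins the carbonyl carbon C3 to the alkene carbon C5.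

In this step C8-C5 breaks and C3-O1 breaks; these two ring bonds lie opposite each other in the ring. C8-C3 rises to a double bond, and O1-C5 rises to a double bond. No bond forms between atoms that are apart in the reactant. The carbon-bromine bond, the methyl group, the carbonyl bond at C3 and the alkene double bond at C5 are drawn unchanged on both sides of the arrow.

The products are `CC(Br)=[C:5]=[O:1]`, where C5 now bears a double bond to O1 and still bears its double bond to the carbon with the bromine and the methyl group, and `O=[C:3]=[CH2:8]`, where C3 bears double bonds to C8 and to its oxygen. Neither molecule contains a ring.

Counted from the reactant at its lowest located minimum; in this class one molecule passes through the saddle point; all at B3LYP-D3(BJ)/def2-SVP, geometries and harmonic frequencies too, as an ideal gas at 298.15 K and 1 atm. A Gibbs free energy of activation adds to the electronic barrier the changes in zero-point energy, thermal enthalpy and, times minus the temperature, entropy. A correction of -3.3 kcal/mol leads from 49.2 kcal/mol in electronic energy to 45.9 kcal/mol in free energy. The entropy term alone comes to -0.9 kcal/mol: a single molecule keeps its translation and nearly all its rotation on the way to the saddle point. 55 reactions of the class are counted: their median correction is -3.2 kcal/mol, and four of five run from -3.7 kcal/mol to -2.8 kcal/mol; here it lies inside that range. Taking 3.2 kcal/mol off the electronic barrier of each of these reactions gave the one in free energy to within 0.5 kcal/mol in at least four cases in five: the margin to keep. For this reaction the median correction gives 46.0 kcal/mol, the computed barrier 45.9 kcal/mol: a gap of 0.1 kcal/mol, inside the margin.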